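`[H]/[N:7]=[CH:1]/[CH:4]=[N:9]\C.[H]/N=[CH:2]\C`

How high is the barrier of the step in which H2 passes from C2 to N7 while N9 bonds to C2, and what does its transition state look like? The forecaster could see the structures, the bonds that change, the level and the medium, and it could see no number of the calculation. Partner A is `[H]/N=[CH:2]\C`, which bears C2 and H2, and partner B is `[H]/[N:7]=[CH:1]/[CH:4]=[N:9]\C`, which bears C1, C4, N7 and N9. In partner B the chain runs N7, C1, C4, N9, with a methyl group on N9. In partner A, C2 bears a methyl group, H2 and the imine nitrogen. Two bonds form, N7-H2 and N9-C2, and one breaks, C2-H2. N9-C4 drops to a single bond, N7-C1 drops to a single bond, and C4-C1 rises to a double bond. The reacting atoms C2, H2, N7, C1, C4 and N9 form a ring of six atoms at the transition state.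

The forecaster judged H2 to be strongly held on its imine carbon. It reasoned that C2-H2 would have to stretch a good deal before N7 could pick up the hydrogen. The forecaster thought C2 only a modest target for the lone pair of N9. It reasoned that no strong donor or acceptor would speed either motion. The forecaster concluded that a hydrogen transfer from carbon with no charge stabilisation on offer would be hard. The forecaster expected a decent but undramatic driving force, and it reasoned that breaking and forming would stay in balance, so the transition state should lie midway. The forecaster guessed a value for the barrier and one each for the lengths of C2-H2 and N7-H2.

Take the bond that breaks. Along the path it runs from C2-H2 measuring 1.10 Å at the reactant end of the path to C2-H2 measuring 1.46 Å at the transition state. The forecast of 1.38 Å for C2-H2 is 0.08 Å shorter than the calculated value and counts as a hit. On the other side of the migrating hydrogen, the saddle point has N7-H2 measuring 1.22 Å. The forecast of 1.30 Å for N7-H2 is 0.08 Å longer than the calculated value and counts as a hit. The ring closes at the third changing bond, which has N9-C2 measuring 2.28 Å and N9-C2 measuring 1.38 Å at the product end of the path.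

The bond orders are of Wiberg's kind, in the IAO basis and the charges are IAO charges, at B3LYP-D3(BJ)/def2-SVP. How far has each bond come by the saddle point? The three bonds that form or break show C2-H2 with a bond order of 0.37 at the transition state, N7-H2 with a bond order of 0.54 and N9-C2 with a bond order of 0.27. The chain of partner B carries N9-C4 with a bond order of 1.50, C4-C1 with a bond order of 1.34 and N7-C1 with a bond order of 1.46. C2-H2 stands at 59% of its change in bond order; N7-H2 stands at 58% of its change in bond order; N9-C2 stands at 24% of its change in bond order. Along the path N9-C2 lags behind N7-H2, and along the path C2-H2 and N7-H2 change together. On average the three forming and breaking bonds stand at 47% of their change in bond order at the transition state. The blind forecast that the transition state would be central holds: the transition state is central.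

Charge passes between the partners as well: partner A has given up 0.10 e of charge at the transition state, and partner B has taken up 0.10 e of charge at the transition state. The atom in transit runs from a charge of 0.14 e on H2 at the reactant end of the path to a charge of 0.20 e on H2 at the transition state. Turning to the orbitals of the two partners, the gap from the HOMO of partner B to the LUMO of partner A at B3LYP-D3(BJ)/def2-SVP, 6.5 eV, is larger than the gap from the HOMO of partner A to the LUMO of partner B at B3LYP-D3(BJ)/def2-SVP, 5.2 eV.

Energies complete the answer. Barriers are counted from the complex of the two partners; unless something else is named they are given in electronic energy, in the gas phase, at ωB97M-V/def2-TZVP//B3LYP-D3(BJ)/def2-SVP. Distortion has its price: the electronic distortion energy of partner A at B3LYP-D3(BJ)/def2-SVP in the gas phase, 31.6 kcal/mol, is larger than that of partner B, 26.4 kcal/mol. Opposite that cost stands an electronic interaction energy of -17.6 kcal/mol between the two distorted partners at the transition state at B3LYP-D3(BJ)/def2-SVP in the gas phase. For the whole step the calculation arrives at a reaction energy in electronic energy between the minima at the two ends of the path at ωB97M-V/def2-TZVP//B3LYP-D3(BJ)/def2-SVP in the gas phase that comes to -31.8 kcal/mol. Now the barrier asked for at the start: the barrier in electronic energy above the complex of the two partners in the gas phase, always with the saddle point and the minima on both sides as optimised at B3LYP-D3(BJ)/def2-SVP, comes to 45.5 kcal/mol at B3LYP-D3(BJ)/def2-SVP, 50.1 kcal/mol at M06-2X/def2-TZVP and 52.6 kcal/mol at ωB97M-V/def2-TZVP. The blind forecast of 37.0 kcal/mol for the barrier in electronic energy above the complex of the two partners at ωB97M-V/def2-TZVP//B3LYP-D3(BJ)/def2-SVP in the gas phase lies 15.6 kcal/mol under the calculated value.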